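How high is the barrier for this step, and what does its transition state look like?

Let us take it patiently, beginning with what the forecaster had. It had the structures, the bonds that change, the level, the medium and the question in front of it, and every number of the calculation stayed hidden from it. The step as drawn is `[CH3:8][OH:4].COc1ccc([C@@H](C)[CH:6]=[O:2])cc1>>[CH2:8]=[O:4].COc1ccc([C@@H](C)[CH2:6][OH:2])cc1`. The step drawn here, read from left to right, is an uncatalysed transfer of two hydrogens from an alcohol to a carbonyl group. Partner A is `[CH3:8][OH:4]`, which bears H4, O4, H8 and C8, and partner B is `COc1ccc([C@@H](C)[CH:6]=[O:2])cc1`, which bears O2 and C6. Reading the labels, H8 moves from C8 to C6, and H4 moves from O4 to O2. H8-C6 and H4-O2 form, while H8-C8 and O4-H4 break. In the drawing, C8-O4 rises to a double bond and C6-O2 drops to a single bond.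

The forecaster pictured the two hydrogens moving in one coupled motion around the cycle of O4, H4, O2, C6, H8 and C8. It reasoned that the climb would get no help from a metal holding both oxygens, and it argued that the gas phase would offer nothing to the charge on O2 and C8. It expected the para-methoxyphenyl group to make C6 a somewhat poorer hydride acceptor, which is probably mistaken, since a saturated carbon keeps that ring out of conjugation with the carbonyl. It judged the methyl carbon C8 to be the poorest possible hydride donor. From these points the forecaster inferred a value for the barrier. The forecaster reasoned that the step would be uphill overall, which should shift the transition state toward product. It argued that the coupled transfer should keep both hydrogens roughly midway, and it concluded that the geometry would be central. It expected H4 to sit partway from O4 to O2, and it expected the motion of H8 between the carbons to leave H8-C8 stretched slightly past the midpoint.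

Now let us go through the calculation, one item at a time. The optimised saddle point has a single imaginary frequency of 1484i cm-1. Begin with the bonds that break, where the starting structure has O4-H4 at 0.98 Å at the reactant end of the path and H8-C8 at 1.11 Å. Moving up to the saddle point, the oxygen side of the cycle has O4-H4 at 1.21 Å at the transition state and H4-O2 at 1.18 Å. The forecast of 1.22 Å for H4-O2 came out 0.04 Å too long, which counts as a hit. The carbon side of the same structure has H8-C6 at 1.34 Å and H8-C8 at 1.34 Å. The forecast of 1.40 Å for H8-C8 came out 0.06 Å too long, which counts as a hit. Completing the set of lengths are H4-O2 at 0.97 Å at the product end of the path and H8-C6 at 1.11 Å.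

Next, look at the bonding itself, where bond orders are Wiberg bond orders in the IAO basis and charges are IAO charges, at B3LYP-D3(BJ)/def2-SVP. The forming pair shows H8-C6 with a bond order of 0.46 at the transition state and H4-O2 with a bond order of 0.46. The breaking pair shows H8-C8 with a bond order of 0.47 and O4-H4 with a bond order of 0.42. The two carbon-oxygen bonds show C8-O4 with a bond order of 1.35 and C6-O2 with a bond order of 1.31. On average the four forming and breaking bonds stand at 50% of their change in bond order. The blind forecast that the transition state would be central holds: this is a central transition state. H8-C6, H4-O2, H8-C8 and O4-H4 are about equally far along at the transition state, and along the path the bonds change in one stage.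

On the orbital side, the gap from the HOMO of partner A to the LUMO of partner B at B3LYP-D3(BJ)/def2-SVP, 6.4 eV, is smaller than the gap from the HOMO of partner B to the LUMO of partner A at B3LYP-D3(BJ)/def2-SVP, 7.5 eV.

Now we can turn to the energies. Unless something else is named, an energy here is an electronic energy at ωB97M-V/def2-TZVP on geometries from B3LYP-D3(BJ)/def2-SVP in the gas phase, and a barrier is counted from the complex of the two partners. Reaching this geometry has a price for each molecule: the electronic distortion energy of partner B at B3LYP-D3(BJ)/def2-SVP in the gas phase, 17.2 kcal/mol, is smaller than that of partner A, 49.4 kcal/mol. Against that price stands an electronic interaction energy of -44.7 kcal/mol between the two distorted partners at the transition state at B3LYP-D3(BJ)/def2-SVP in the gas phase. Across the whole step, the calculation has a reaction energy of 7.7 kcal/mol in electronic energy between the minima at the two ends of the path at ωB97M-V/def2-TZVP//B3LYP-D3(BJ)/def2-SVP in the gas phase. That leaves the height you asked about: the step has a 37.4 kcal/mol barrier in electronic energy above the complex of the two partners at ωB97M-V/def2-TZVP//B3LYP-D3(BJ)/def2-SVP in the gas phase. The blind forecast of 41.0 kcal/mol for the barrier in electronic energy above the complex of the two partners at ωB97M-V/def2-TZVP//B3LYP-D3(BJ)/def2-SVP in the gas phase came out 3.6 kcal/mol too high.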